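I start with the ring of six reacting atoms in `CO/[CH:3]=[CH:1]/[CH:6]=[CH2:7].C1CC1[CH:4]=[S:2]>>CO[C@H:3]1[CH:1]=[CH:6][CH2:7][C@H:4](C2CC2)[S:2]1`. Going round it I pass C3, C1, C6, C7, C4 and S2, then I am back at C3. As drawn, from left to right, this step is a hetero-Diels-Alder reaction of a diene with a thiocarbonyl compound. Partner A is `[CH2:7]=[CH:6]/[CH:1]=[CH:3]/OC`, which bears C1, C3, C6 and C7, and partner B is `[S:2]=[CH:4]C1CC1`, which bears S2 and C4.

Now I read the drawing. C3 and C7 are the two ends of the chain C3, C1, C6, C7 in partner A. C4 and S2 are the two atoms of the double bond in partner B. Two bonds form: C7-C4 and C3-S2. C4-S2 drops to a single bond. C1-C3 drops to a single bond, and so does C7-C6. C6-C1 rises to a double bond. That is my list of changes.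

Next, the substituents. The methoxy group sits on C3. The cyclopropyl group sits on C4. C7 is a methylene end.

So I have questions. How long are the new bonds at the saddle point? Which of them has come further? Which partner gives electrons? How high is the barrier, and where does the step end?

Lengths come first. The optimised structure has C7-C4 at 2.19 Å and C3-S2 at 2.68 Å at the transition state. The product has C7-C4 measuring 1.52 Å at the product end of the path and C3-S2 measuring 1.85 Å. The transition state is exo, with cyclopropyl as the reference group.

Now I want progress, and for that I need a yardstick. Bond orders are Wiberg bond orders in the IAO basis and charges are IAO charges, at B3LYP-D3(BJ)/def2-SVP. The bond order of C7-C4 at the transition state, 0.39, is larger than that of C3-S2, 0.23. C7-C4 has made 38% of its change in bond order at the transition state, and C3-S2 has made 24% of its change in bond order. On average the two forming bonds stand at 31% of their change in bond order. I also note a synchronicity of 0.76 at the transition state.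

Where between reactant and product does this point lie? This is an early transition state. And the path as a whole? Along the path the bonds change in one stage.

What motion crosses the saddle point? The calculation finds a single imaginary frequency of 349i cm-1. C7-C4 makes up 90% of the stretching of the two forming bonds in the imaginary mode.

Which way do the electrons go? Partner A has given up 0.21 e of charge at the transition state, and partner B has taken up 0.21 e of charge at the transition state. I check S2 on its own, setting S2 with a charge of -0.09 e at the reactant end of the path beside S2 with a charge of -0.17 e at the transition state.

Now the energies. Unless something else is named, an energy here is an electronic energy at M06-2X/def2-TZVP on geometries from B3LYP-D3(BJ)/def2-SVP in the gas phase and a barrier is counted from the separated molecules. How high is the climb? The calculation gives a barrier that comes to 11.2 kcal/mol above the separated molecules, in electronic energy at M06-2X/def2-TZVP//B3LYP-D3(BJ)/def2-SVP in the gas phase.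

What does bending each partner into shape cost, and what comes back from their contact? The 13.6 kcal/mol of electronic energy to distort partner A, the 9.3 kcal/mol of electronic energy to distort partner B and the electronic interaction energy of -17.2 kcal/mol between them add up to the barrier of 5.7 kcal/mol in electronic energy above the separated molecules at B3LYP-D3(BJ)/def2-SVP in the gas phase.

Where does the step end? It ends with a -35.0 kcal/mol reaction energy between the separate, relaxed molecules of the two sides, in electronic energy at M06-2X/def2-TZVP//B3LYP-D3(BJ)/def2-SVP in the gas phase.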